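What happens to the atoms in this step, and what should I allow for on its barrier?

Start with the groups on the reacting atoms, as drawn in `Br[C:3]#[N+:1][O-:8].C[C:9]1=[CH:6]C1>>C[C@:9]12C[C@H:6]1[O:8][N:1]=[C:3]2Br`. As drawn, from left to right, this step is a 1,3-dipolar cycloaddition of a nitrile oxide to an alkene.

The nitrile oxide, `Br[C:3]#[N+:1][O-:8]`, is a chain of four heavy atoms: a bromine on C3, C3 joined by a triple bond to N1, and N1 joined to O8. N1 carries the formal positive charge and O8 the formal negative one. C3 bears no group other than the bromine. The alkene, `C[C:9]1=[CH:6]C1`, is a three-membered carbon ring with its double bond inside the ring, between C9 and C6. C9 carries a methyl group, C6 carries one hydrogen, and the third ring atom is an unlabelled methylene carbon bonded to both. The two ends of the alkene therefore differ: one bears the methyl group and the other a hydrogen.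

Now pair the atoms as the drawing does. C3, with its bromine, meets the methyl-bearing C9, and the C3-C9 bond forms. O8 meets C6, the carbon with the hydrogen, and the O8-C6 bond forms. Two bonds form in all. C9-C6 drops to a single bond, and C3-N1, a triple bond in the nitrile oxide, is a double bond in the product.

That product, `C[C@:9]12C[C@H:6]1[O:8][N:1]=[C:3]2Br`, has a new five-membered ring of C3, N1, O8, C6 and C9, which shares the C9-C6 bond with the three-membered ring. C9 now bears the methyl group and C3, C6 now bears O8 and its hydrogen, C3 still bears the bromine, and the formal charges are gone.

Both barriers are electronic energies in the gas phase, counted from the separated molecules, on geometries from B3LYP-D3(BJ)/def2-SVP. From B3LYP-D3(BJ)/def2-SVP to ωB97M-V/def2-TZVP this step's barrier goes from 4.7 kcal/mol to 9.3 kcal/mol: by +4.6 kcal/mol. Among the 1,453 steps of its class computed alike the median move is +4.9 kcal/mol; between +3.8 kcal/mol and +5.7 kcal/mol lie eight of ten: this step lies inside that span. In eight of ten or more of these steps the class's median, added to the barrier at B3LYP-D3(BJ)/def2-SVP, gave the barrier at ωB97M-V/def2-TZVP to within 1.1 kcal/mol: on a next step of the class computed alike allow for that much. This step's own sum, 9.6 kcal/mol, misses its barrier at ωB97M-V/def2-TZVP by 0.3 kcal/mol: within the allowance.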